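How high is the barrier of the step `c1(F)c(c(c2n(cc(C(O)=O)c(c2c1)=O)C1CC1)C)N1CC(C1)(CC)C[N:3](CCC[CH2:2][Br:6])CCC#N>>n1(cc(c(=O)c2cc(c(c(C)c21)N1CC(C1)(CC)C[N+:3]1(CCC[CH2:2]1)CCC#N)F)C(O)=O)C1CC1.[Br-:6]`, and how long are N3-C2 and C2-Br6 at its transition state?

The forecaster thought that a neutral molecule would here give a separated cation and anion, with charge having to develop in the gas phase. It reasoned that this charge should keep the barrier up even with a good leaving group. The forecaster expected the tether to hold the nitrogen lone pair near C2, which would favour the ring closure. The forecaster reasoned that only a few chain rotors should freeze, adding some free energy to the barrier. It judged that the cyanoethyl group should lower the nucleophilicity of N3 slightly. The forecaster assumed that the distant quinolone framework could offer the departing halide only modest stabilisation. The forecaster inferred a figure for the barrier from these points. It reasoned that building up ionic character in the gas phase should stretch C2-Br6 well beyond its normal length. It judged that N3-C2 should be fairly advanced, though clearly longer than the final bond.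

Read left to right, the step is a cyclisation in which an amine displaces bromide from its own chain. In the reactant N3 is a neutral tertiary amine nitrogen; in the product it bears a positive charge, and bromide stands apart as the anion. The new ring of the product has five members.

The origin of both geometries and energies is OrbMol v2, a neural network potential. Barriers count from the reactant-side minimum, in gas-phase free energy (1 atm, 298 K, Grimme's treatment of low modes). Energetically the step comes with a 12.0 kcal/mol reaction energy, between the minima at either end, with the products still together as an ion pair. The climb comes out as a barrier of 32.3 kcal/mol. The blind forecast of 23.0 kcal/mol for the barrier turned out 9.3 kcal/mol too low. A single initial conformer underlies the barrier.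

Now the two changing bonds: N3-C2 forms and C2-Br6 breaks. GFN2-xTB gave the Wiberg bond orders. The calculated structure shows N3-C2 with a bond order of 0.37 in the transition structure and C2-Br6 with a bond order of 0.52. On the nitrogen side the calculation sets an N3-C2 distance of 1.54 Å at the product end beside N3-C2 of length 1.97 Å at the saddle point. The guess of 2.05 Å for N3-C2 was 0.08 Å too long. On the bromine side the pairing is a C2-Br6 distance of 1.95 Å at the reactant end and a C2-Br6 distance of 2.54 Å at the saddle point. The guess of 2.60 Å for C2-Br6 proved 0.06 Å too long. The potential was trained to match ωB97M-V/def2-TZVPD. The uphill reaction energy belongs to the gas phase. A polar solvent stabilises the ammonium and bromide ions, and there such a ring closure runs downhill.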